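A: Start from the drawing. In `C[C:5](=[C:8](N)N)/[CH:6]=[CH:1]\O>>C[C:5]1=[CH:6][CH:1](O)[C:8]1(N)N` the four reacting carbons are C8, C5, C6 and C1. C8 carries two amino groups, C5 a methyl group, C6 only hydrogen, and C1 a hydroxy group.

B: And the partner reaction?

A: `C[C:5](=[C:8](N)N)/[CH:6]=[CH:1]\N>>C[C:5]1=[CH:6][CH:1](N)[C:8]1(N)N`. Everything is as in the other drawing, except that C1 bears an amino group. The varied group sits directly on an atom that gains a bond. C8-C1 forms and closes a ring of four atoms. C8-C5 drops to a single bond, C5-C6 rises to a double bond, and the bond between C6 and C1 drops to a single bond.

B: What would one expect from the structures alone?

A: The forecaster reasoned that the group on C1 gives its lone pair into the diene and that this donation would fade as C1 becomes tetrahedral. It reasoned that the amino group should be the stronger donor, so the amino path would give up more. The forecaster argued that C8 would act as the nucleophilic end (probably a mistake, as the two amino groups on C8 should make it the electrophilic end) and, on that premise, that a stronger donor should make C1 the poorer acceptor. It therefore expected the hydroxy member to close over the lower barrier, by a margin it guessed as well.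

B: Then we need energies. Which convention?

A: For the rest of this talk, what follows is electronic energy at ωB97M-V/def2-TZVP on geometries from B3LYP-D3(BJ)/def2-SVP in the gas phase wherever nothing else is named, with each barrier counted from the minimum at the reactant end of the path. On the direction, the blind forecast that the hydroxy member would have the lower barrier does not hold: the barrier in electronic energy above the minimum at the reactant end of the path at ωB97M-V/def2-TZVP//B3LYP-D3(BJ)/def2-SVP in the gas phase for the hydroxy member, 54.9 kcal/mol, is higher than that for the amino member, 53.6 kcal/mol.

B: And the difference itself?

A: The calculation gives a clear figure: the barrier in electronic energy above the minimum at the reactant end of the path at ωB97M-V/def2-TZVP//B3LYP-D3(BJ)/def2-SVP in the gas phase of the hydroxy member lies 1.3 kcal/mol above that of the amino member. On the margin, the blind forecast of 2.5 kcal/mol for the gap by which the hydroxy member would lie below the other, both barriers taken in electronic energy above the minimum at the reactant end of the path at ωB97M-V/def2-TZVP//B3LYP-D3(BJ)/def2-SVP in the gas phase, came out 3.8 kcal/mol too large.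

B: Where does each step end?

A: According to the calculation, the reaction energy in electronic energy between the minima at the two ends of the path at ωB97M-V/def2-TZVP//B3LYP-D3(BJ)/def2-SVP in the gas phase for the amino member, 14.2 kcal/mol, and that for the hydroxy member, 14.2 kcal/mol, are about the same.

B: Now the new bond, C8-C1. How far has it come at the saddle point?

A: A definition is needed here: by bond order is meant the Wiberg bond order in the IAO basis, at B3LYP-D3(BJ)/def2-SVP. By that gauge, the share of its change in bond order that C8-C1 has made at the transition state of the amino member, 45%, and that at the transition state of the hydroxy member, 44%, are about the same.

B: And the position of the saddle point along the path?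

A: In the calculation, the transition state is central in both members.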